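The question is which bonds change in the step `CO[C:5]([CH2:4][C@@H:3](c1ccccc1)[CH:2]=[CH2:1])=[CH2:8]>>CO[C:5](=[CH2:4])[CH2:8][CH2:1]/[CH:2]=[CH:3]/c1ccccc1`, and what barrier the calculation gives for it.

In the reactant `[CH2:1]=[CH:2][C@@H:3]([CH2:4][C:5](=[CH2:8])OC)c1ccccc1`, a phenyl group and one hydrogen sit on C3, and C3 is a stereocentre as drawn. C3 also carries the vinyl group made of C2 and C1, and on its other side it is bonded to the methylene carbon C4. The methoxy group sits on C5, which is bonded to C4 and bears the methylene end C8 through a double bond. The reacting atoms thus make a chain that runs C1, C2, C3, C4, C5, C8, with a double bond at each end and the single bond C3-C4 in the middle. C1 and C8, the two ends of the chain, each bear two hydrogens. The product is `C=C(CC/C=C/c1ccccc1)OC`. As drawn, from left to right, this step is a Cope rearrangement.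

The two ends of the chain join, and the C1-C8 bond forms. The C3-C4 bond breaks in the same step. C1-C2 drops to a single bond, and so does C5-C8, while C2-C3 rises to a double bond, and so does C4-C5. At the saddle point the reacting atoms form a ring of six atoms, in the shape of a boat. The product is an open chain in which C1 and C8 are now linked methylene groups. C3 bears the phenyl group and one hydrogen on a double bond drawn trans, and is no longer a stereocentre. C5 keeps the methoxy group and bears C4 as its new methylene end.

Counted from the reactant at its lowest located minimum: electronic energies, gas phase, geometries from B3LYP-D3(BJ)/def2-SVP throughout. This step's barrier reads 42.4 kcal/mol at M06-2X/def2-TZVP and 44.6 kcal/mol at ωB97M-V/def2-TZVP, a move by +2.2 kcal/mol. For that change the class's median is +2.2 kcal/mol over 506 steps computed alike; eight of ten lie between +1.8 kcal/mol and +2.8 kcal/mol; this step lies inside that span. Add the class's median to a barrier at M06-2X/def2-TZVP: in eight of ten or more of these steps the sum lay within 0.6 kcal/mol of the barrier at ωB97M-V/def2-TZVP; on a next step of the class allow for as much. Tried on this step: 44.6 kcal/mol expected, 44.6 kcal/mol found at ωB97M-V/def2-TZVP: off by 0.0 kcal/mol, inside the allowance.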